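Read as drawn, the reaction `[cH:9]1[cH:3][n:4][n:2][cH:11][n:8]1.C1CC1[CH:10]=[CH2:1]>>C1CC1[C@H:10]1[C@H:11]2[N:2]=[N:4][C@H:3]([CH:9]=[N:8]2)[CH2:1]1` carries one substituent at its reacting atoms, a cyclopropyl group on C10; every other position on those atoms holds hydrogen. The step drawn here, read from left to right, is a Diels-Alder reaction of an azine with an alkene.

The azine is `[cH:9]1[cH:3][n:4][n:2][cH:11][n:8]1`, a six-membered ring of three carbon and three nitrogen atoms, running C9, C3, N4, N2, C11, N8 around the ring. Each of its three carbons bears one hydrogen, and no ring atom bears any other group. The two carbons that react are C3 and C11. Two ring atoms separate them on either path around the ring: N4 and N2 on one side, C9 and N8 on the other. Their neighbours differ: C3 stands between C9 and N4, and C11 stands between two nitrogens, N2 and N8.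

The alkene is `[CH2:1]=[CH:10]C1CC1`. Its methylene end, C1, bears two hydrogens and no other group. Its other end, C10, bears one hydrogen and the cyclopropyl group, a three-membered ring of carbon atoms.

Two bonds form, C3-C1 and C11-C10, and no bond breaks. The methylene end is thus joined to the carbon next to C9 and N4, and the substituted end to the carbon between the two nitrogens. C1-C10 drops to a single bond. N4-N2 rises to a double bond, and so does C9-N8. C3-N4, N2-C11, C9-C3 and C11-N8 are all drawn as single bonds in the product.

That product is `[CH:9]1=[N:8][C@@H:11]2[N:2]=[N:4][C@H:3]1[CH2:1][C@H:10]2C1CC1`, a bicyclic structure with C3 and C11 as its bridgeheads. Three bridges of two atoms each link them: N4-N2, C9-N8 and C1-C10. Any two of these bridges, with the bridgeheads, make up a six-membered ring. The cyclopropyl group stays whole and remains on C10, which now stands next to the bridgehead C11. The hydrogens on C3, C9, C10 and C11 all stay in place, and the product is drawn with a defined configuration at C3, C10 and C11.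

Counted from the complex of the two partners, the energies are electronic, at B3LYP-D3(BJ)/def2-SVP in the gas phase; how far a bond has come is measured by the share made of its change in Wiberg bond order from end to end of the path. 21.7 kcal/mol is the barrier, -9.9 kcal/mol the reaction energy. The saddle point has C3-C1 at 2.09 Å (bond order 0.44) and C11-C10 at 2.18 Å (bond order 0.36). The 210 steps of its class, computed alike, have a median of 42% for how far the two forming bonds have come at the saddle point, and eight of ten lie between 39% and 44%; here it is 42% on the mean: this step lies inside that span. Of these steps the half with a reaction energy of -7.0 kcal/mol or under has its saddle points at a median of 41%, the other half at 43%: in this class the bonds have come less far at the saddle points of the more downhill steps; this step is of the more downhill half. Beside two other classes computed alike, from the most downhill on, each with its median reaction energy and the median of how far the bonds have come at its saddle points: 57 steps of the kind a 1,3-dipolar cycloaddition of an azomethine imine to an alkyne: -58.7 kcal/mol, 24%; 657 steps of the kind a 1,3-dipolar cycloaddition of a diazo compound to an alkene: -23.3 kcal/mol, 34%; this step's own class, 210 steps: -7.0 kcal/mol, 42%. Within 3 points of the median of this step's class: there lie eight of ten or more of its steps, and so much a next step of the class has to allow for; less far the more downhill that next step is. For steps of this kind the more reliable ωB97M-V/def2-TZVP puts the reaction energy about 6 kcal/mol lower than B3LYP-D3(BJ)/def2-SVP does, which would make it about -16 kcal/mol for this step. At ωB97M-V/def2-TZVP the median reaction energy for this step's class would be about -13 kcal/mol in place of -7.0 kcal/mol. At ωB97M-V/def2-TZVP the median reaction energy for the 1,3-dipolar cycloaddition of a diazo compound to an alkene would be about -31 kcal/mol in place of -23.3 kcal/mol.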